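`C1CC1[C:8](C1CC1)=[S+:4][O-:5].FC(F)(F)[C:7]#[CH:6]`

Two cyclopropyl groups sit on C8 of the sulfine `C1CC1[C:8](C1CC1)=[S+:4][O-:5]`, where C8 is doubly bonded to S4; S4 bears the formal positive charge and its neighbour O5 the formal negative charge. The alkyne `FC(F)(F)[C:7]#[CH:6]` carries a trifluoromethyl group on C7 and a hydrogen on C6, and these two carbons share the triple bond. The product drawn for this pair is `FC(F)(F)[C:7]1=[CH:6][C:8](C2CC2)(C2CC2)[S:4][O:5]1`. As drawn, from left to right, this step is a 1,3-dipolar cycloaddition of a sulfine (a thiocarbonyl oxide) to an alkyne.

Two bonds are new on the product side: C8-C6, which links the carbon bearing the cyclopropyl groups to the alkyne carbon bearing hydrogen, and O5-C7, which links the oxygen to the alkyne carbon bearing the trifluoromethyl group. The product's ring has five atoms: the chain C8, S4, O5 from the sulfine and the pair C6, C7 from the alkyne. C8-S4 drops to a single bond. C6-C7, triple in the alkyne, is a double bond in the product. C8 now carries four single bonds, to the two cyclopropyl groups, to S4 and to C6. Each alkyne carbon now has three neighbours: C7 has O5, C6 and the trifluoromethyl group, and C6 has C8, C7 and its hydrogen. Neither S4 nor O5 bears a formal charge in the product; S4 has single bonds to C8 and O5, and O5 has a further single bond to C7.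

Reaction energies are differences between the separate, relaxed molecules of the two sides; both levels are run on one set of geometries, from B3LYP-D3(BJ)/def2-SVP; electronic energies in the gas phase are used throughout. This step's reaction energy reads -62.3 kcal/mol at B3LYP-D3(BJ)/def2-SVP and -52.3 kcal/mol at ωB97M-V/def2-TZVP; that is a shift of +10.0 kcal/mol. For this class (679 counted steps), shifts run from +9.0 kcal/mol to +13.7 kcal/mol in eight cases of ten, with a median of +11.6 kcal/mol; this step is among those counted and lies inside that span. As to a further step of the class, the estimate of the reaction energy at ωB97M-V/def2-TZVP is the value at B3LYP-D3(BJ)/def2-SVP plus 11.6 kcal/mol, usually to within 2.6 kcal/mol (how far the span above reaches from its median); the margin is on the shift between the two levels alone, not on how accurate either level is. For this step the rule yields -62.3 kcal/mol plus 11.6 kcal/mol, that is -50.7 kcal/mol; at ωB97M-V/def2-TZVP the calculation gives -52.3 kcal/mol; the difference, 1.6 kcal/mol, is inside the margin.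

How often such an estimate holds was counted on some computed cases of the class; for further cases it may hold less often.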